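The bonds to be made and broken can be read off the labelled reaction, `C/[CH:8]=[CH:6]/COC/[CH:5]=[CH:3]/[CH:2]=[CH2:1]>>C[C@H:8]1[CH2:1][CH:2]=[CH:3][C@H:5]2COC[C@@H:6]21`. The step drawn here, read from left to right, is an intramolecular Diels-Alder reaction. Two carbon-carbon bonds have to be made: C1-C8 and C5-C6 are new on the product side. Between the atoms already bonded in the reactant, C1-C2, C3-C5 and C8-C6 each drops to a single bond, and C2-C3 rises to a double bond. Every atom pair bonded in the reactant stays bonded in the product, with no bond lost outright.

The reactant, `[CH2:1]=[CH:2]/[CH:3]=[CH:5]/COC/[CH:6]=[CH:8]/C`, is an open-chain ether. On one side of its oxygen lies the diene that runs from C1 through C2 and C3 to C5; on the other lies the alkene C8-C6. The product, `C[C@H:8]1[CH2:1][CH:2]=[CH:3][C@H:5]2COC[C@H:6]12`, is a bicyclic ether: a six-membered carbocycle fused to a five-membered ring that holds the oxygen. The new bond C5-C6 is the one shared by the two rings, and the new bond C1-C8 closes the carbocycle.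

At the reacting atoms, C1 is a methylene end and C8 carries a methyl group. C5 and C6 are linked through a chain of methylene, oxygen and methylene. The double bonds C3-C5 and C8-C6 are both drawn E, and C5, C6 and C8 are drawn as stereocentres in the product.

In this class one molecule becomes another; a single level serves throughout, B3LYP-D3(BJ)/def2-SVP in the gas phase, for geometries and harmonic frequencies too; both reaction energies are differences between the reactant and the product, each at its lowest located minimum, product side less reactant side. This step's reaction energy is -31.5 kcal/mol in electronic energy and -27.1 kcal/mol with zero-point energy: a correction of +4.4 kcal/mol. Zero-point energy is what vibrations hold even at absolute zero; no molecule is gained or lost here, so the correction reflects stiffer or softer vibrations, not more or fewer of them. Whatever the class, over 14,077 computed steps in which one molecule becomes another, the largest with 26 non-hydrogen atoms, the corrections have their median at 0.0 kcal/mol; -0.9 kcal/mol to +1.8 kcal/mol holds four in five; for a step whose class is not counted, that gives: the electronic reaction energy as it stands, margin 1.8 kcal/mol. The 360 steps counted for this class have their median correction at +4.1 kcal/mol, and four in five of the corrections lie between +3.6 kcal/mol and +4.6 kcal/mol; the step told here stands inside that range. The class's rule gives a further step's reaction energy with zero-point energy as its electronic reaction energy plus 4.1 kcal/mol, give or take 0.5 kcal/mol (how far that range reaches from its median); such a margin covers the correction alone and says nothing of how accurate either reaction energy is. On this step the coarser rule adds nothing: -31.5 kcal/mol against -27.1 kcal/mol computed, 4.4 kcal/mol apart, outside the coarser rule's margin of 1.8 kcal/mol. The class's rule yields -31.5 kcal/mol plus 4.1 kcal/mol, that is -27.4 kcal/mol, and leaves 0.3 kcal/mol to the computed -27.1 kcal/mol: inside the class's margin of 0.5 kcal/mol; here the class's rule comes nearer.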